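Which bonds change in the step `C/[CH:1]=[N:7]\[C:6](C)(N)[CH:3]=O>>C[CH:1](/[N:7]=[C:6](\C)N)[CH:3]=O`, between which atoms, and where does its barrier stand among the steps of its class? C1 is an imine carbon: it carries a methyl group and one hydrogen, and a double bond joins it to N7. N7 bears no hydrogen and has a single bond to C6. C6 carries four groups: N7, a methyl group, an amino group and C3. C3 is the carbon of a formyl group, with its one hydrogen and its double bond to oxygen, and the single bond to C6 is what ties this group to the rest of the molecule. The formyl group therefore stands on the carbon next to N7, on the side away from C1. Reactant and product are both open chains as drawn. C1, N7, C6 and C3 are the reacting atoms of the step. Its class: steps of two public data sets, computed anew, in which bonds between the same elements form, break and change their order in the same pattern. The formyl group changes its carbon: C6-C3 breaks and C3-C1 forms, so the group passes from C6 to C1. In the same step C1-N7 drops to a single bond and C6-N7 rises to a double bond. No hydrogen changes its atom, and the amino group stays on C6. At the saddle point C1, N7, C6 and C3 form a ring of four atoms. New in the product are the C3-C1 bond and the C6-N7 double bond: C1 now bears the formyl group beside its methyl group, its hydrogen and N7, and C6 is now an amidine carbon, bearing the amino group and the methyl group.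

Barriers from the minimum at the reactant end of the path, in electronic energy, in the gas phase, on geometries optimised at B3LYP-D3(BJ)/def2-SVP. Between M06-2X/def2-TZVP and ωB97M-V/def2-TZVP this step's barrier moves by +3.0 kcal/mol: from 62.1 kcal/mol to 65.1 kcal/mol. For that change the class's median is +0.7 kcal/mol over 135 steps computed alike; eight of ten lie between -1.7 kcal/mol and +2.5 kcal/mol; this step lies over the upper end of that span. The barrier at M06-2X/def2-TZVP with the class's median added came within 2.4 kcal/mol of the barrier at ωB97M-V/def2-TZVP in eight of ten or more of these steps: allow for as much on a next step of the class. For this step too the sum came within the allowance: 62.8 kcal/mol, 2.3 kcal/mol from its barrier at ωB97M-V/def2-TZVP; the allowance is the longer of the span's two sides, so a step beyond the span's nearer end can still lie within the allowance; with nothing added the two barriers lie 3.0 kcal/mol apart; this step is itself among the 135 steps counted.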